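What sits on the reacting atoms of `[CH2:5]=[O+:3][O-:2].O=C1CCC[CH:4]=[C:1]1F>>O=C1CCC[C@@H:4]2[CH2:5][O:3][O:2][C@:1]12F`? C1, one alkene carbon, carries a fluorine atom and stands next to a ketone carbonyl carbon. C4, the other alkene carbon, carries one hydrogen. C5, the carbon end of the dipole, carries two hydrogens.

The step drawn here, read from left to right, is a 1,3-dipolar cycloaddition of a carbonyl oxide to an alkene.

What are the two molecules on the left? The carbonyl oxide `[CH2:5]=[O+:3][O-:2]` is a chain of three heavy atoms: C5 is double-bonded to O3, the middle atom, which bears the formal positive charge, and O2 at the other end bears the formal negative charge. The alkene `O=C1CCCC=C1F` is a six-membered ring that holds both the ketone and the double bond.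

What stands on the right? There is one molecule, `O=C1CCC[C@@H]2COO[C@]12F`. It has a new five-membered ring with its two oxygen atoms side by side, and this ring shares one edge with the six-membered ring.

Which bonds change between the two sides? C5-C4 forms at the hydrogen-bearing alkene carbon, and O2-C1 forms at the fluorine-bearing one. C5-O3 drops to a single bond, and C4-C1 drops to a single bond. The formal charges on O3 and O2 are gone.

What does the new connectivity do at C1 and C4? Both are drawn as stereocentres, each with a defined configuration.

Throughout this class two molecules become one; a reaction energy here is the product side's energy less the reactant side's, taken between the separate, relaxed molecules of the two sides; energies, geometries and harmonic frequencies alike come from B3LYP-D3(BJ)/def2-SVP, gas phase. This step's reaction energy: -69.9 kcal/mol in electronic energy, -65.2 kcal/mol with zero-point energy; the correction is +4.7 kcal/mol. The correction is a change in zero-point energy, the energy that every vibration keeps even at absolute zero: where two molecules join, part of their translation and rotation turns into new vibrations, which add to the product side's zero-point energy. Class aside, over 22,029 computed steps in which two molecules become one, none larger than 28 non-hydrogen atoms, the middle one of the corrections is +4.5 kcal/mol; four in five stay between +3.4 kcal/mol and +5.6 kcal/mol; where no class is known, add 4.5 kcal/mol to the electronic reaction energy and keep a margin of 1.1 kcal/mol. That count is mostly of cycloadditions, though, and a whole class of any kind can lie outside its margin. +5.1 kcal/mol is the median correction of 241 counted steps of this one class; four in five of them lie from +4.5 kcal/mol to +5.5 kcal/mol; this step's own correction lies inside that range. The finer rule puts the reaction energy with zero-point energy of a further step of the class at its electronic reaction energy plus 5.1 kcal/mol, margin 0.6 kcal/mol, that range's farthest reach from its median; what the margin covers is the correction's spread, not the error of a reaction energy. The coarser rule, worked on this step, gives -65.4 kcal/mol where the calculation has -65.2 kcal/mol: 0.2 kcal/mol apart, inside the coarser rule's margin of 1.1 kcal/mol. The class's rule on this step: -69.9 kcal/mol plus 5.1 kcal/mol gives -64.8 kcal/mol, 0.4 kcal/mol from the computed -65.2 kcal/mol, inside the class's margin of 0.6 kcal/mol; of the two the rule by the count of molecules lands nearer.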